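Question: how does the four-membered ring close when `[CH2:2]=[C:3](C)N` adds across the carbonyl group of `[O:9]=[C:6](O)O` to give `CC1(N)CC(O)(O)O1`, and what does the climb cost?

Start with the groups on the reacting atoms. C3 carries an amino group and a methyl group and is doubly bonded to C2, an unsubstituted methylene end. C6 carries two hydroxyl groups and is doubly bonded to O9. In the product C2, C3, O9 and C6 make up a ring of four atoms. Two new bonds are needed for that: C2-C6 forms and C3-O9 forms. In the same step C3-C2 drops to a single bond, and C6-O9 drops to a single bond. The labelled reaction is `O[C:6](O)=[O:9].C[C:3](N)=[CH2:2]>>C[C:3]1(N)[O:9][C:6](O)(O)[CH2:2]1`.

From these structures the forecaster reasoned that the amino group would push electron density onto C2 and make it the attacking end. It reasoned that C3 could carry positive charge next to nitrogen, while O9 would take up negative charge once C6 is attacked. The carbon-carbon bond was therefore expected to come first, and the oxygen was expected to swing onto C3 only afterwards. The forecaster thought that such polarized partners would give a path in two stages over a single transition state. The transition state should in its view be central. For the height, the forecaster argued that closing a four-membered ring would be costly and that separated charge would be poorly stabilized without a surrounding medium. It also held that the two hydroxyl groups would weaken the electrophile, while the strong nucleophile should pull the other way.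

Now follow the path. On conventions, bond orders are Wiberg bond orders in the IAO basis, and the level is B3LYP-D3(BJ)/def2-SVP in the gas phase and the energies are given in electronic energy, unless something else is named; a barrier is counted from the complex of the two partners. Look at the two forming bonds on the reactant side of the stretch: at 26% of the stretch of the path in which the bonds change the electronic energy at B3LYP-D3(BJ)/def2-SVP in the gas phase is 32.6 kcal/mol above the complex of the two partners, with C2-C6 at 1.93 Å (bond order 0.40), C3-O9 at 2.61 Å (0.03). Where is the top? The calculation places it in the middle, as the transition state lies at 50% of the stretch of the path in which the bonds change, and there C2-C6 is further along than C3-O9 at the transition state. On its position: the blind forecast that the transition state would be central holds: judged by how far the bond changes have come, the transition state is central.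

The next thing to watch is the oxygen end of the ring, at the product end of the stretch: at 99% of the stretch of the path in which the bonds change the electronic energy at B3LYP-D3(BJ)/def2-SVP in the gas phase is 20.7 kcal/mol above the complex of the two partners, with C2-C6 at 1.52 Å (bond order 0.94), C3-O9 at 1.63 Å (0.74). On the sequence of the two new bonds: the blind forecast that C2-C6 would change before C3-O9 along the path holds: along the path C2-C6 changes before C3-O9. On the form of the path: the forecast that the path would run in two stages does not hold: the path has a single stage.

That leaves the height. The calculation gives a 39.0 kcal/mol barrier in electronic energy above the complex of the two partners at B3LYP-D3(BJ)/def2-SVP in the gas phase. A second energy evaluation on the same geometries gives a 36.3 kcal/mol barrier in electronic energy above the complex of the two partners at ωB97M-V/def2-TZVP//B3LYP-D3(BJ)/def2-SVP in the gas phase. On the height, the blind forecast of 32.0 kcal/mol for the barrier in electronic energy above the complex of the two partners at B3LYP-D3(BJ)/def2-SVP in the gas phase came out 7.0 kcal/mol too low.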